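A: Here is our step. `[Rh+2:4]<-1<-2<-3<-4([O:5]C(=[O:3])C(C)(C)C)(<-[n:6]5nc(O)c(-c6cccc(c6)Cl)c(-c6ccccc6)c5-c5cccc[cH:1]5)<-[c]5([c]1(C)[c]2([c]3([c-]45C)C)C)C>>[Rh+2:4]<-1<-2<-3<-45(<-[c]6([c-]4(C)[c]3(C)[c]1([c]26C)C)C)(<-[n:6]1c(c(c(c(n1)O)-c1cc(ccc1)Cl)-c1ccccc1)-c1[c:1]5cccc1)<-[O:5]=C(C(C)(C)C)[OH:3]` both energies and geometries were taken from OrbMol v2 (a neural network potential).

B: Start at the chlorine on the far aryl ring. That ring sits on a six-membered ring with two adjacent nitrogens, on a carbon flanked by one carbon bearing a hydroxyl and another bearing a phenyl. Past the phenyl comes the carbon carrying a further aryl ring, whose ortho carbon C1 holds H1. Beside that carbon stands N6, which lends electrons to Rh4.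

A: What else sits on the metal?

B: The ligands on Rh4 at the start include pentamethylcyclopentadienyl and pivalate. O5 is the pivalate oxygen on Rh4, and O3 stands free on the same carbon. The drawing leaves it out, but at the start C1 is in contact with Rh4.

A: What happens to these atoms?

B: In the drawing Rh4-C1 and H1-O3 form while C1-H1 breaks. As drawn, the step is a metalation of an aromatic carbon by rhodium, with the proton passed to a bound carboxylate.

A: What belongs to the setting?

B: The complex carries one positive charge overall, and no counterion was included. Opening the carboxylate chelate comes before this step and is not in the barrier.

A: A forecaster went first, given the kind of step, the drawing and a short note on the start, and no number.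

B: The forecaster judged the starting complex already committed, with C1 leaning on Rh4 and the pivalate held through O5 alone, leaving O3 free to swing toward H1. The costly work, opening a chelating carboxylate and turning the aryl ring toward the metal, counted as already paid, which left a short proton shift inside a six-membered arrangement and pointed to a modest barrier, well below that of a fully chelated carboxylate. The cationic rhodium, though softened by the electron-rich ring, seemed to acidify C1-H1, and the electron-rich pivalate looked like a good internal base. The ring methyls pressing on the pivalate and the aryl group suggested a somewhat long contact between Rh4 and C1 at the saddle, with that bond largely formed all the same. Proton transfer to a carboxylate in this family struck the forecaster as fairly synchronous, with the hydrogen moved partway along. For the overall energy, a strong rhodium-aryl bond and a neutral acid held through its carbonyl seemed to offset the lost anionic oxygen donor, while the near-coplanar five-membered metallacycle met resistance from the neighbouring phenyl. The net change looked slightly downhill to the forecaster.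

A: Now the calculation.

B: OrbMol v2 aims to copy ωB97M-V/def2-TZVPD; a small network taught at this level on similar steps corrected the electronic energies.

A: Give me the energies.

B: Counting starts at the first minimum, with gas-phase electronic energy. The path crosses a 9.4 kcal/mol barrier. The path was followed from a single initial conformer. On the barrier the forecaster said 8.0 kcal/mol, which is 1.4 kcal/mol too low. The second minimum sits 4.5 kcal/mol below the first. The guess of -2.0 kcal/mol for the end minus the start came out 2.5 kcal/mol too high. The final form then faces a return barrier of 13.9 kcal/mol. The electronic energies include no zero-point energy, while a hydrogen moves in this step.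

A: And the atoms along the way?

B: Rh4-C1 reads 2.21 Å at the top of the barrier, against 2.58 Å in the starting form and 2.04 Å in the final form. The guess for Rh4-C1 at the saddle point, 2.19 Å, came out 0.02 Å too short. C1-H1 moves from 1.09 Å in the starting form to 1.35 Å at the top of the barrier. On C1-H1 at the saddle point the forecaster said 1.33 Å, which is 0.02 Å too short. H1-O3 is 1.30 Å at the top of the barrier and 0.98 Å in the final form. At the top of the barrier the angle C1-H1-O3 comes to 162°.

A: What about the other atoms on the metal?

B: At the top of the barrier Rh4-O5 is 2.11 Å; it is 2.05 Å in the starting form and 2.18 Å in the final form. Rh4-N6 is 2.08 Å in the starting form, 2.08 Å at the top of the barrier and 2.07 Å in the final form. The angle N6-Rh4-C1 is 77° at the top of the barrier and 78° in the final form. At the top of the barrier the angle O5-Rh4-C1 comes to 100°.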